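Which bonds have to be made and broken in `NN[NH:2][CH2:1][NH:5][CH3:8]>>[NH:5]=[CH2:1].NN[NH:2][CH3:8]`? C8-N2 forms, C8-N5 breaks and C1-N2 breaks. The bonds that change in this step: a carbon-nitrogen bond forms, two carbon-nitrogen bonds break and a carbon-nitrogen single bond becomes a double bond; the members of its class, steps that start from one molecule, drawn from a public data set and recomputed here, share this pattern. The class takes in which changing bonds share an atom and leaves out all else in a structure; in size the members go up to 10 non-hydrogen atoms. You have four reacting atoms to keep in view: C8, N5, C1 and N2. Start with the reactant, `NN[NH:2][CH2:1][NH:5][CH3:8]`, a single open chain with a formal charge on no atom. What sits on N5? The methyl carbon C8, one hydrogen and C1. C1 is a methylene carbon, with two hydrogens, and it links N5 to N2. What sits on N2? One hydrogen, C1 and a nitrogen that carries one hydrogen and ends in a terminal amino nitrogen, so N2 opens a chain of three nitrogens. Now the step itself. At the saddle point C8, N2, C1 and N5 form a ring of four atoms. What comes apart from it? Two molecules. One is `[NH:5]=[CH2:1]`, methanimine: C1-N5 rises to a double bond, and N5 bears one hydrogen beside C1. The other is `NN[NH:2][CH3:8]`: the new C8-N2 bond puts the methyl group on N2, at the end of the three-nitrogen chain. Geometries from B3LYP-D3(BJ)/def2-SVP; on them electronic energies in the gas phase, barriers from the minimum at the reactant end of the path. 93.6 kcal/mol at M06-2X/def2-TZVP, 91.8 kcal/mol at ωB97M-V/def2-TZVP: this step's barrier moves by -1.8 kcal/mol between the two. Its class, 162 steps computed alike, has a median of -1.2 kcal/mol for that change, with eight of ten from -1.9 kcal/mol to -0.5 kcal/mol: this step lies inside that span. Add the class's median to a barrier at M06-2X/def2-TZVP: in eight of ten or more of these steps the sum lay within 0.7 kcal/mol of the barrier at ωB97M-V/def2-TZVP; on a next step of the class allow for as much. If nothing is added, this step's barrier at M06-2X/def2-TZVP is 1.8 kcal/mol off the one at ωB97M-V/def2-TZVP; once the median is added the distance is 0.6 kcal/mol (the sum: 92.4 kcal/mol): within the allowance. The 162 steps counted include this step.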